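In `COc1ccccc1[C:9]#[N+:8][CH-:1][C:7](C#N)=[CH2:5]>>COc1ccccc1[C:9]1=[N:8][CH:1]=[C:7](C#N)[CH2:5]1`, an ortho-methoxyphenyl group sits on C9, and C9 is joined to N8 by a triple bond. The methoxy group stands on the ring carbon adjacent to the one bonded to C9. N8 carries the formal positive charge and is also bonded to C1, a carbon with one hydrogen and the formal negative charge. C1 is bonded to C7, which bears a cyano group and is double-bonded to C5, a terminal methylene carbon with two hydrogens. The reactant is therefore an open chain whose two ends are C9 and C5, running through N8, C1 and C7. The step drawn here, read from left to right, is a 1,5-electrocyclisation of a C-vinyl nitrile ylide. C9-C5 forms between the two ends of that chain, linking the carbon that bears the aryl group to the methylene carbon. C7-C5 drops to a single bond. C1-C7 rises to a double bond. C9-N8, a triple bond in the reactant, is a double bond in the product. New in the product is a five-membered ring of one nitrogen and four carbons, and this neutral ring carries no formal charge on N8 or C1. C5 is now a ring methylene flanked by C9 and C7. Barriers from the reactant at its lowest located minimum, in electronic energy, in the gas phase, on geometries optimised at B3LYP-D3(BJ)/def2-SVP. This step's barrier is 13.4 kcal/mol at B3LYP-D3(BJ)/def2-SVP and 12.4 kcal/mol at B3LYP-D3(BJ)/def2-TZVP: it moves by -1.0 kcal/mol. Eight of ten of the 145 steps of its class computed alike show a move between -1.0 kcal/mol and -0.4 kcal/mol, with a median of -0.6 kcal/mol: this step lies at the lower edge of that span. The class's median added to the barrier at B3LYP-D3(BJ)/def2-SVP estimates the barrier at B3LYP-D3(BJ)/def2-TZVP for a next step computed alike, 0.4 kcal/mol being the allowance: eight of ten or more of the counted steps lay inside. The bare distance between this step's two barriers is 1.0 kcal/mol; the sum with the median is 12.8 kcal/mol, 0.4 kcal/mol the distance left: within the allowance. The 145 steps counted include this step.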